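How high is the barrier of this step, when one saddle point seems to carry several numbers?

In `Fc1ccccc1[C:3]#[CH:6].C[B:4](Cl)[Cl:5]>>C[B:4](Cl)/[CH:6]=[C:3](/c1ccccc1F)[Cl:5]`, two bonds have to form, C6-B4 and C3-Cl5, and one has to break, B4-Cl5. Read the ends of the alkyne off the drawing: C6 carries the hydrogen and C3 carries the fluorinated ring. In the product, B4 is bonded to C6 and Cl5 is bonded to C3, while the methyl group and the other chlorine stay on boron. C6-C3 is drawn triple in the alkyne and double in the product. As drawn, from left to right, this step is a haloboration of an alkyne, boron and the halogen adding to one side over four centres.

Several things are open. How high is the saddle point between these two ends? From which starting point is that height counted? What happens to the number when the method changes, or when a medium surrounds the molecules? And where does the step end in energy?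

To begin, let us fix the setting, unless another is named: electronic energy, ωB97M-V/def2-TZVP//B3LYP-D3(BJ)/def2-SVP, the gas phase, with a barrier measured from the separated molecules. The step then has a barrier that comes to 13.6 kcal/mol in electronic energy above the separated molecules at ωB97M-V/def2-TZVP//B3LYP-D3(BJ)/def2-SVP in the gas phase.

Now the starting point of the count. Two partners offer two zeros: the separated molecules, or the complex that they form. The other zero gives the same saddle point a barrier that comes to 18.5 kcal/mol in electronic energy above the complex of the two partners at ωB97M-V/def2-TZVP//B3LYP-D3(BJ)/def2-SVP in the gas phase. How far apart do the two zeros lie? Counted from the complex of the two partners the barrier in electronic energy at B3LYP-D3(BJ)/def2-SVP in the gas phase is 7.3 kcal/mol higher than counted from the separated molecules. The depth of the complex is no sharp number here: in a double-zeta basis close partners borrow each other's basis functions, and that lowers both the complex and the transition state by a few kcal/mol against the separated molecules.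

Now keep the structures as they are and change only the method. One set of structures, the saddle point and the minima on both sides as optimised at B3LYP-D3(BJ)/def2-SVP, gives a barrier in electronic energy above the separated molecules in the gas phase of 9.2 kcal/mol at B3LYP-D3(BJ)/def2-SVP, 6.7 kcal/mol at B3LYP-D3(BJ)/6-31G(d), 13.2 kcal/mol at M06-2X/6-31G(d) and 13.6 kcal/mol at ωB97M-V/def2-TZVP. What does each change come to, step by step? From B3LYP-D3(BJ)/def2-SVP to B3LYP-D3(BJ)/6-31G(d)//B3LYP-D3(BJ)/def2-SVP the barrier, counted from the separated molecules, falls by 2.5 kcal/mol; both barriers are in electronic energy in the gas phase. Next, from B3LYP-D3(BJ)/def2-SVP to M06-2X/6-31G(d)//B3LYP-D3(BJ)/def2-SVP the barrier, counted from the separated molecules, rises by 4.0 kcal/mol; both barriers are in electronic energy in the gas phase.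

The medium comes last. What does a surrounding continuum do to the count? For one medium and two models, the barrier, counted from the separated molecules, falls by 2.2 kcal/mol on the way from the gas phase into a conductor-like polarizable continuum model of toluene, at B3LYP-D3(BJ)/def2-SVP, in electronic energy, and the barrier, counted from the separated molecules, falls by 2.2 kcal/mol on the way from the gas phase into the SMD (solvation model based on density) continuum model of toluene, at B3LYP-D3(BJ)/def2-SVP, in electronic energy. For the other medium, again with two models, the barrier, counted from the separated molecules, falls by 4.2 kcal/mol on the way from the gas phase into a conductor-like polarizable continuum model of acetonitrile, at B3LYP-D3(BJ)/def2-SVP, in electronic energy, and the barrier, counted from the separated molecules, falls by 4.2 kcal/mol on the way from the gas phase into the SMD (solvation model based on density) continuum model of acetonitrile, at B3LYP-D3(BJ)/def2-SVP, in electronic energy.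

Where does the step lead? The path has a reaction energy that comes to -10.3 kcal/mol in electronic energy between the minima at the two ends of the path at B3LYP-D3(BJ)/def2-SVP in the gas phase. It also has a reaction energy that comes to -9.8 kcal/mol in electronic energy between the minima at the two ends of the path at ωB97M-V/def2-TZVP//B3LYP-D3(BJ)/def2-SVP in the gas phase.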